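Bonds to make and break in `CC[N:3]=[N+:5]=[N-:9].CCO[C:4](C)=[CH2:7]>>CCO[C@@:4]1(C)[N:3](CC)[N:5]=[N:9][CH2:7]1`: N3-C4 forms, N9-C7 forms, N3-N5 drops to a single bond, C4-C7 drops to a single bond, and no bond breaks outright. One molecule is ethyl azide, a chain of three nitrogens with the ethyl group on N3, the formal plus charge on the middle atom N5 and the formal minus charge on the end atom N9. The other is an enol ether. Its double bond joins C4 and C7. C4 carries the ethoxy group through its oxygen and also a methyl group, and C7 is a methylene end with two hydrogens and no substituent. The product is a neutral ring of five atoms, three nitrogens and two carbons, with no formal charges. In it, C4 is a stereocentre with four single bonds, N3 has three single bonds, one of them to the ethyl group, and C7 is a ring methylene bound to N9. 31 reactions that we have computed ourselves make up a card (a summary in numbers, counted over reactions of one class) of this reaction's class: each is, as drawn, a 1,3-dipolar cycloaddition of an azide to an alkene; these reactions all pair an azide with 1,1-dicyanoethene or a 1,1-disubstituted alkene; where a reaction has more than one path, the card counts the one that bonds the substituted carbon of the alkene to the substituted nitrogen of the azide. The setting: electronic energy, ωB97M-V/def2-TZVP//B3LYP-D3(BJ)/def2-SVP, the gas phase; a barrier is measured from the separated molecules. The card's median barrier is 17.8 kcal/mol, and eight of ten of its barriers lie between 16.0 kcal/mol and 20.4 kcal/mol. The card's test on itself: each member is left out in turn and given the median of the others; the mean absolute error is 1.3 kcal/mol, and 77% of the estimates lie within two kcal/mol. This reaction's own estimate, made without it, is 17.7 kcal/mol. Computed, this reaction's barrier comes to 21.5 kcal/mol. The range of eight in ten of the card's barriers has this one over its upper end. At 3.8 kcal/mol too low, the estimate's miss is larger than the card's mean error of 1.3 kcal/mol. At the saddle point, for N3-C4 the card's middle eight tenths run from 2.17 Å to 2.32 Å, the card's estimate is 2.20 Å, the calculated length 2.26 Å; for N9-C7 the card's middle eight tenths run from 1.88 Å to 2.10 Å, the card's estimate is 2.02 Å, the calculated length 2.06 Å. Of the two forming bonds, estimate and calculation have the same one as the longer: N3-C4.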